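The reaction `Fc1ccccc1[C:7]#[CH:5].Cl[B:4](Cl)[Cl:9]>>Fc1ccccc1/[C:7](=[CH:5]/[Cl:9])[B:4](Cl)Cl` starts from an alkyne whose terminal carbon C5 bears a hydrogen and whose inner carbon C7 bears a benzene ring, with fluorine on the ring position next to that attachment. The partner is a boron atom, B4, carrying three chlorines, one of them labelled Cl9. Two bonds form, C7-B4 and C5-Cl9, and one breaks, B4-Cl9. C7-C5, drawn triple on the left, stands as a double bond in the product, with Cl9 and B4 drawn on the same side of it, while two chlorines stay on boron. The step drawn here, read from left to right, is a haloboration of an alkyne, boron and the halogen adding to one side over four centres.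

The saddle point and the minima on both sides were optimised at B3LYP-D3(BJ)/def2-SVP, and every other level here is a single point on those geometries. How high is the barrier at the level of the geometry? What does each of the other levels give for this saddle point, and what reaction energy goes with each?

Unless something else is named, an energy here is an electronic energy at B3LYP-D3(BJ)/def2-SVP in the gas phase and a barrier is counted from the separated molecules. The starting point for this step is a barrier of 12.9 kcal/mol above the separated molecules, in electronic energy at B3LYP-D3(BJ)/def2-SVP in the gas phase. The first single point gives a barrier of 19.2 kcal/mol above the separated molecules, in electronic energy at M06-2X/def2-TZVP//B3LYP-D3(BJ)/def2-SVP in the gas phase. The second brings a barrier of 14.0 kcal/mol above the separated molecules, in electronic energy at PBE0-D3(BJ)/def2-TZVP//B3LYP-D3(BJ)/def2-SVP in the gas phase. The third returns a barrier of 15.5 kcal/mol above the separated molecules, in electronic energy at ωB97X-D/def2-SVP//B3LYP-D3(BJ)/def2-SVP in the gas phase.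

Now the reaction energies, in the same order of levels. For the step as drawn, the optimisation level has a -19.9 kcal/mol reaction energy between the separate, relaxed molecules of the two sides, in electronic energy at B3LYP-D3(BJ)/def2-SVP in the gas phase. The first single point on those minima yields a -15.3 kcal/mol reaction energy between the separate, relaxed molecules of the two sides, in electronic energy at M06-2X/def2-TZVP//B3LYP-D3(BJ)/def2-SVP in the gas phase. The second stands at a -20.4 kcal/mol reaction energy between the separate, relaxed molecules of the two sides, in electronic energy at PBE0-D3(BJ)/def2-TZVP//B3LYP-D3(BJ)/def2-SVP in the gas phase. The third comes to a -19.7 kcal/mol reaction energy between the separate, relaxed molecules of the two sides, in electronic energy at ωB97X-D/def2-SVP//B3LYP-D3(BJ)/def2-SVP in the gas phase.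

What remains is the distance of these barriers from the geometry's own level. In electronic energy in the gas phase, the change from B3LYP-D3(BJ)/def2-SVP to M06-2X/def2-TZVP//B3LYP-D3(BJ)/def2-SVP raises the barrier, counted from the separated molecules, by 6.3 kcal/mol. For the last level of the series, in electronic energy in the gas phase, the change from B3LYP-D3(BJ)/def2-SVP to ωB97X-D/def2-SVP//B3LYP-D3(BJ)/def2-SVP raises the barrier, counted from the separated molecules, by 2.6 kcal/mol.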